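At the reactant end of the path the structures are all there is to go on: `CC(C)=[S+][O-]` and `C#Cc1c(F)c(F)c(F)c(F)c1F`. With labels on the reacting atoms, the reaction as drawn is `C[C:7](C)=[S+:1][O-:9].Fc1c(F)c(F)c([C:5]#[CH:3])c(F)c1F>>C[C:7]1(C)[S:1][O:9][C:5](c2c(F)c(F)c(F)c(F)c2F)=[CH:3]1`. As drawn, from left to right, this step is a 1,3-dipolar cycloaddition of a sulfine (a thiocarbonyl oxide) to an alkyne.

In the sulfine, C7 carries two methyl groups and is doubly bonded to S1, which bears a formal positive charge. S1 is joined to O9, which bears a formal negative charge. In the alkyne, C3 and C5 are joined by a triple bond; C3 carries a hydrogen, and C5 carries a benzene ring with five fluorine atoms on it.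

The product as drawn has a ring of five atoms: C7, S1, O9, C5 and C3. Two bonds form, C7-C3 and O9-C5. The carbon with the hydrogen is thus the one that bonds to C7, and the carbon with the fluorinated ring is the one that bonds to O9. C7-S1 drops to a single bond. C3-C5, triple in the alkyne, is a double bond in the ring. C7 keeps its two methyl groups, C5 its fluorinated ring and C3 its hydrogen, and the formal charges on S1 and O9 are gone.

The drawing gives the two ends and leaves the way between them open. Where on the path does the transition state lie? How high is the barrier? And do the two new bonds change together or one after the other?

To follow the path, two conventions are needed, one for energies and one for bonds. Barriers are counted from the complex of the two partners; unless something else is named they are given in electronic energy, in the gas phase, at B3LYP-D3(BJ)/def2-SVP. The bond orders are of Wiberg's kind, in the IAO basis and the charges are IAO charges.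

Where, then, does the transition state lie? The transition state comes at 31% of the stretch of the path in which the bonds change. Judged by how far the bond changes have come, the transition state is early. In the molecule at that place, the two pairs of atoms to look at are C7 with C3 and O9 with C5. At 31% of the stretch of the path in which the bonds change the electronic energy at B3LYP-D3(BJ)/def2-SVP in the gas phase is 22.4 kcal/mol above the complex of the two partners, with C7-C3 at 2.04 Å (bond order 0.44), O9-C5 at 2.46 Å (0.19).

How high is the barrier? The climb comes out as a 22.4 kcal/mol barrier in electronic energy above the complex of the two partners at B3LYP-D3(BJ)/def2-SVP in the gas phase and as a 30.1 kcal/mol barrier in electronic energy above the complex of the two partners at ωB97M-V/def2-TZVP//B3LYP-D3(BJ)/def2-SVP in the gas phase.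

That leaves the sequence of the two new bonds. In the calculation, along the path O9-C5 lags behind C7-C3. C7-C3 reaches half of its change at 34% of the stretch of the path in which the bonds change, and O9-C5 reaches half of its change at 66% of that stretch.

The same two pairs of atoms are the ones to look at once more, close to the end of the stretch in which the bonds change. At 97% of the stretch of the path in which the bonds change the electronic energy at B3LYP-D3(BJ)/def2-SVP in the gas phase is 29.8 kcal/mol below the complex of the two partners, with C7-C3 at 1.54 Å (bond order 0.97), O9-C5 at 1.48 Å (0.95). At 97% of that stretch the path is not yet at its end: the energy there lies 16.7 kcal/mol above the minimum at the product end of the path. The calculation gives a -46.5 kcal/mol reaction energy in electronic energy between the minima at the two ends of the path at B3LYP-D3(BJ)/def2-SVP in the gas phase. The def2-SVP basis is too small for the bonds of oxidised sulfur. With the geometries unchanged, a better level, ωB97M-V/def2-TZVP, gives this step a reaction energy of -39.3 kcal/mol.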